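What changes at the ring-closing step if the difluoromethyl group on my alkyne is replaced by a methoxycarbonyloxy group?

Start with the one change. Your alkyne `C#CCC(F)F` carries the difluoromethyl group, and `C#CCOC(=O)OC` carries the methoxycarbonyloxy group in the same position; the azide partner in both cases is `COC(=O)N=[N+]=[N-]`. Drawn with labels, the difluoromethyl member is `COC(=O)[N:1]=[N+:5]=[N-:9].FC(F)C[C:2]#[CH:6]>>COC(=O)[n:1]1[n:5][n:9][c:2](CC(F)F)[cH:6]1` and the methoxycarbonyloxy member is `COC(=O)[N:1]=[N+:5]=[N-:9].COC(=O)OC[C:2]#[CH:6]>>COC(=O)OC[c:2]1[n:9][n:5][n:1](C(=O)OC)[cH:6]1`. Read the labels on either one: N1 binds C6, N9 binds C2, and a five-membered ring closes through the two new bonds N1-C6 and N9-C2.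

Now find the changed group. It sits on no atom that gains a bond but on an atom next to one: a methylene carbon lies between it and C2. That leaves three open questions. Does a group placed there touch the barrier at all? Does it reach one of the new bonds and pass over the other? Does the step end at a different energy?

Take the barrier to begin with. To keep the numbers straight, energies are given in electronic energy at ωB97M-V/def2-TZVP//B3LYP-D3(BJ)/def2-SVP in the gas phase and a barrier is counted from the separated molecules, unless something else is named. For the barrier itself, from the difluoromethyl member to the methoxycarbonyloxy member the barrier in electronic energy above the separated molecules at ωB97M-V/def2-TZVP//B3LYP-D3(BJ)/def2-SVP in the gas phase goes down by 1.7 kcal/mol, from 20.8 kcal/mol to 19.1 kcal/mol.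

Now turn to each transition state. For talk of how far a bond has come, note that by bond order is meant the Wiberg bond order in the IAO basis, at B3LYP-D3(BJ)/def2-SVP. The group hangs on the methylene attached to C2. The bond to look at is N9-C2, then N1-C6. How long are the two at the saddle point? In the optimised structures, N1-C6 at the transition state of the difluoromethyl member, 2.18 Å, and N9-C2, 2.19 Å, are about the same, and N1-C6 at the transition state of the methoxycarbonyloxy member, 2.18 Å, and N9-C2, 2.19 Å, are about the same.

How far has each bond come within its own member? In the calculation, N9-C2 and N1-C6 are about equally far along at the transition state of the difluoromethyl member, and N1-C6 and N9-C2 are about equally far along at the transition state of the methoxycarbonyloxy member. Setting the two members side by side, the two members are about the same in the N1-C6 distance, the N9-C2 distance, the mean share of their change in bond order that the two forming bonds have made and the synchronicity, all at the transition state. And where on the path does the saddle point stand? Here the transition state is early in both members.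

Where does the step end? The products are `COC(=O)n1cc(CC(F)F)nn1` and `COC(=O)OCc1cn(C(=O)OC)nn1`, each with its five-membered ring closed. For the whole step, the reaction energy in electronic energy between the separate, relaxed molecules of the two sides at ωB97M-V/def2-TZVP//B3LYP-D3(BJ)/def2-SVP in the gas phase for the difluoromethyl member, -68.3 kcal/mol, is higher than that for the methoxycarbonyloxy member, -70.6 kcal/mol.

One comparison remains, to set beside the barriers you have already seen: the barrier in electronic energy above the separated molecules at B3LYP-D3(BJ)/def2-SVP in the gas phase for the difluoromethyl member, 13.6 kcal/mol, is higher than that for the methoxycarbonyloxy member, 12.4 kcal/mol.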